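In `C[C:8]#[N+:7][CH2-:3]`, a methyl group sits on C8, N7 carries the formal positive charge and lies between C8 and C3, and C3 is a bare methylene end with the formal negative charge. In `CC(C)N(C)[C:1]#[N:5]`, C1 is bonded to a nitrogen that bears a methyl and an isopropyl group, and N5 is the end atom of the cyano group. The reaction as drawn is `C[C:8]#[N+:7][CH2-:3].CC(C)N(C)[C:1]#[N:5]>>CC(C)N(C)[C:1]1=[N:5][CH2:3][N:7]=[C:8]1C`. The step drawn here, read from left to right, is a 1,3-dipolar cycloaddition of a nitrile ylide to a nitrile. Two bonds form, C8-C1 and C3-N5. The product `C[C:8]1=[N:7][CH2:3][N:5]=[C:1]1N(C)C(C)C` has a five-membered ring of C1, N5, C3, N7 and C8; C1-N5 and N7-C8 are drawn triple on the left and double in this ring, the methyl group stays on C8, and the substituted nitrogen stays on C1.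

The saddle point and the minima on both sides were optimised at B3LYP-D3(BJ)/def2-SVP, and every other level here is a single point on those geometries. How high is the barrier for closing this ring? How far does that number differ from level to level, and what reaction energy belongs to each level? Unless something else is named, an energy here is an electronic energy at B3LYP-D3(BJ)/def2-SVP in the gas phase, and a barrier is counted from the separated molecules. For the optimised saddle point, the calculation gives a barrier of 6.3 kcal/mol in electronic energy above the separated molecules at B3LYP-D3(BJ)/def2-SVP in the gas phase. The step as a whole comes out with a -67.1 kcal/mol reaction energy in electronic energy between the separate, relaxed molecules of the two sides at B3LYP-D3(BJ)/def2-SVP in the gas phase.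

Two single points change the basis set alone. The first of them has a barrier of 4.7 kcal/mol in electronic energy above the separated molecules at B3LYP-D3(BJ)/6-31G(d)//B3LYP-D3(BJ)/def2-SVP in the gas phase. Its value for the whole step is a -69.6 kcal/mol reaction energy in electronic energy between the separate, relaxed molecules of the two sides at B3LYP-D3(BJ)/6-31G(d)//B3LYP-D3(BJ)/def2-SVP in the gas phase. Set against B3LYP-D3(BJ)/def2-SVP, B3LYP-D3(BJ)/6-31G(d)//B3LYP-D3(BJ)/def2-SVP lowers the barrier, counted from the separated molecules, by 1.6 kcal/mol, both in electronic energy in the gas phase. The second has a barrier of 8.5 kcal/mol in electronic energy above the separated molecules at B3LYP-D3(BJ)/def2-TZVP//B3LYP-D3(BJ)/def2-SVP in the gas phase. For the whole step, it yields a -61.2 kcal/mol reaction energy in electronic energy between the separate, relaxed molecules of the two sides at B3LYP-D3(BJ)/def2-TZVP//B3LYP-D3(BJ)/def2-SVP in the gas phase. Set against B3LYP-D3(BJ)/def2-SVP, B3LYP-D3(BJ)/def2-TZVP//B3LYP-D3(BJ)/def2-SVP raises the barrier, counted from the separated molecules, by 2.2 kcal/mol, both in electronic energy in the gas phase.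

The next level changes both functional and basis set. Its single point has a barrier of 7.0 kcal/mol in electronic energy above the separated molecules at PBE0-D3(BJ)/def2-TZVP//B3LYP-D3(BJ)/def2-SVP in the gas phase. The whole step then carries a -73.4 kcal/mol reaction energy in electronic energy between the separate, relaxed molecules of the two sides at PBE0-D3(BJ)/def2-TZVP//B3LYP-D3(BJ)/def2-SVP in the gas phase. Set against B3LYP-D3(BJ)/def2-SVP, PBE0-D3(BJ)/def2-TZVP//B3LYP-D3(BJ)/def2-SVP moves the barrier, counted from the separated molecules, by 0.7 kcal/mol, which counts as about the same, both in electronic energy in the gas phase.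

The last two levels share one functional and differ in basis set. The first of this pair has a barrier of 9.5 kcal/mol in electronic energy above the separated molecules at ωB97X-D/6-311+G(d,p)//B3LYP-D3(BJ)/def2-SVP in the gas phase. Its value for the whole step is a -71.2 kcal/mol reaction energy in electronic energy between the separate, relaxed molecules of the two sides at ωB97X-D/6-311+G(d,p)//B3LYP-D3(BJ)/def2-SVP in the gas phase. Set against B3LYP-D3(BJ)/def2-SVP, ωB97X-D/6-311+G(d,p)//B3LYP-D3(BJ)/def2-SVP raises the barrier, counted from the separated molecules, by 3.2 kcal/mol, both in electronic energy in the gas phase. The other member of the pair has a barrier of 10.6 kcal/mol in electronic energy above the separated molecules at ωB97X-D/def2-TZVP//B3LYP-D3(BJ)/def2-SVP in the gas phase. The whole step there comes out with a -69.8 kcal/mol reaction energy in electronic energy between the separate, relaxed molecules of the two sides at ωB97X-D/def2-TZVP//B3LYP-D3(BJ)/def2-SVP in the gas phase. Set against B3LYP-D3(BJ)/def2-SVP, ωB97X-D/def2-TZVP//B3LYP-D3(BJ)/def2-SVP raises the barrier, counted from the separated molecules, by 4.3 kcal/mol, both in electronic energy in the gas phase.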